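How high is the barrier to closing the ring in `COC[N:4]=[N+:1]=[N-:8].Fc1c(F)c(F)c([C:2]#[CH:7])c(F)c1F>>COC[n:4]1[n:1][n:8][c:2](-c2c(F)c(F)c(F)c(F)c2F)[cH:7]1`, and what does its transition state look like?

Seeing only these structures, the forecaster reasoned that the pentafluorophenyl group would be strongly withdrawing and would lower the empty orbital of the alkyne. The main interaction would then be the filled orbital of the azide donating into the alkyne. The forecaster reasoned that the filled azide orbital should be weighted toward N4, the nitrogen carrying the methoxymethyl group, and that the empty alkyne orbital should be weighted toward the terminal carbon C7. N4-C7 should therefore be the more advanced of the two forming bonds at the transition state, with N8-C2 expected to lag behind it.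

For the height of the barrier, the forecaster argued that two pi systems would have to bend out of linearity, and that this should cost energy. It reasoned that joining two molecules into one would give up translational and rotational freedom, and that this should raise the free energy barrier further. The electron-poor alkyne was expected to lower the electronic part somewhat. From these effects it inferred one value for the barrier, and from the orbital argument it inferred a length for each forming bond. Finally, the forecaster judged that bond forming and the settling of the new ring would balance, and that the transition state should be central.

Now let us go through it step by step, beginning with what the drawing fixes. N4 carries the methoxymethyl group, C2 carries the pentafluorophenyl ring, and C7 carries the hydrogen. The new ring has five atoms, with N1 between N4 and N8, and with C2 and C7 adjacent. The step drawn here, read from left to right, is a 1,3-dipolar cycloaddition of an azide to an alkyne. Here partner A is `COC[N:4]=[N+:1]=[N-:8]`, which bears N1, N4 and N8, and partner B is `[CH:7]#[C:2]c1c(F)c(F)c(F)c(F)c1F`, which bears C2 and C7.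

Let us take the height next. What follows is free energy (low modes after Grimme, 1 atm) at ωB97M-V/def2-TZVP on geometries from B3LYP-D3(BJ)/def2-SVP in the gas phase, with each barrier counted from the separated molecules, wherever nothing else is named. For this ring closure the calculation gives a 32.6 kcal/mol barrier at ωB97M-V/def2-TZVP//B3LYP-D3(BJ)/def2-SVP in the gas phase, in free energy (low modes after Grimme, 1 atm), above the separated molecules. The blind forecast of 26.0 kcal/mol for the barrier in free energy (low modes after Grimme, 1 atm) above the separated molecules at ωB97M-V/def2-TZVP//B3LYP-D3(BJ)/def2-SVP in the gas phase turned out 6.6 kcal/mol too low. Across the whole step comes a reaction energy of -55.9 kcal/mol at ωB97M-V/def2-TZVP//B3LYP-D3(BJ)/def2-SVP in the gas phase, in free energy (low modes after Grimme, 1 atm), between the separate, relaxed molecules of the two sides.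

Now we can look at the saddle point itself, which has a single imaginary frequency of 429i cm-1. The path runs in one stage. At that saddle point the reacting atoms form a ring of five atoms. Take the bond from N4 to the terminal carbon: the optimised structure has N4-C7 at 2.06 Å at the transition state. The forecast of 2.18 Å for N4-C7 turned out 0.12 Å too long, which counts as a hit. The other forming bond, at the carbon bearing the aryl ring, comes out with N8-C2 at 2.31 Å. The forecast of 2.30 Å for N8-C2 turned out 0.01 Å too short, which counts as a hit. In the finished ring the structure has N4-C7 at 1.36 Å at the product end of the path and N8-C2 at 1.37 Å.

How far have the bonds come at the saddle point? Charges are IAO charges and bond orders are Wiberg bond orders in the IAO basis, at B3LYP-D3(BJ)/def2-SVP. The two forming bonds carry a bond order of 0.34 for N4-C7 at the transition state and a bond order of 0.25 for N8-C2. Inside the partners the bonds stand at a bond order of 1.42 for N4-N1, a bond order of 2.19 for N1-N8 and a bond order of 2.48 for C7-C2. N4-C7 has covered 27% of the way to its product bond order, and N8-C2 has covered 19% of the way to its product bond order. On average the two forming bonds stand at 23% of their change in bond order. The blind forecast that the transition state would be central does not hold: the saddle point is early.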